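Bonds to make and break in `COC(OC)[N+:6](=[CH2:1])[CH-:5]/[CH:7]=[CH:8]/C>>COC(OC)[N:6]1[CH2:1][C@H:8](C)[CH:7]=[CH:5]1`: C1-C8 is the new bond, and the list of breaks is empty. The step drawn here, read from left to right, is a 1,5-electrocyclisation of a C-vinyl azomethine ylide.

Reactant, as drawn: an open chain of five atoms, C1, N6, C5, C7, C8, with a formal plus on N6 and a formal minus on C5. C1 is a methylene end, double-bonded to N6. C5 bears one hydrogen and sits between N6 and C7. C7 and C8 share the alkene, drawn trans, and each has one hydrogen. C8 also carries a methyl group. The third substituent on N6 is a dimethoxymethyl group: one carbon with two methoxy groups and a hydrogen.

Product: a neutral five-membered ring of those same five atoms. C1-C8 closes it. C5-C7 rises to a double bond, N6-C1 drops to a single bond, and C7-C8 drops to a single bond. N6 ends with three single bonds and no formal charge. C8 is a stereocentre in the product, drawn as one enantiomer, and C1 is a ring methylene.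

The geometries are those optimised in the gas phase, and a solvent model enters by single-point energies on them; the zero of every barrier is the reactant at its lowest located minimum; every barrier here is an electronic energy at B3LYP-D3(BJ)/def2-SVP. This step's barrier is 9.3 kcal/mol in a conductor-like polarizable continuum model of acetonitrile and 9.0 kcal/mol in the SMD (solvation model based on density) continuum model of acetonitrile; the shift with the change of model is -0.3 kcal/mol. With 169 steps of this class counted, this change of model moves the barrier by -0.5 kcal/mol in the median; -0.6 kcal/mol to -0.3 kcal/mol covers eight of ten steps; this step is one of the counted; it lies at the upper edge of that span. Where a further step of this class comes in, take 0.5 kcal/mol off the value in the conductor-like model of acetonitrile, and the result estimates that step's barrier in the SMD model of acetonitrile, in most cases within 0.2 kcal/mol (so far does the span reach from its median); the margin takes up the spread of the shift: how near a continuum model comes to a real solvent is another matter. Taking this step as the case, 9.3 kcal/mol less 0.5 kcal/mol is 8.8 kcal/mol; the barrier computed in the SMD model of acetonitrile is 9.0 kcal/mol; the gap, 0.2 kcal/mol, lies inside the margin; the barrier in the conductor-like model of acetonitrile, left as it is, lies 0.3 kcal/mol from the value computed in the SMD model of acetonitrile.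

How often such an estimate holds was counted on some computed cases of the class; for further cases it may hold less often.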